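The bonds to make and to undo are named by the labels of this reaction: `C1CC1[C:8]([CH:6]=[CH2:5])=[O:9].C1[CH:3]=[CH:1]1>>C1CC1[C:8]1=[CH:6][CH2:5][C@H:3]2C[C@H:1]2[O:9]1`. The step drawn here, read from left to right, is a hetero-Diels-Alder reaction of a heterodiene with an alkene. Two bonds have to be made: C5-C3 and O9-C1. No bond comes apart outright, and the remaining changes are changes of bond order. The four-atom heterodiene is the chain O9, C8, C6, C5 of cyclopropyl vinyl ketone, `[CH2:5]=[CH:6][C:8](=[O:9])C1CC1`: a carbonyl group whose carbon C8 carries a cyclopropyl ring and a vinyl group, with C6 bearing one hydrogen and C5 as the methylene end. The alkene is cyclopropene, `[CH:1]1=[CH:3]C1`, a three-membered ring in which C3 and C1 each carry one hydrogen and share one unlabelled methylene carbon. The cyclopropyl ring on C8 has no bond that changes, and it stands on both sides of the arrow as drawn. The carbonyl bond C8-O9 drops to a single bond. The vinyl bond C5-C6 drops to a single bond. The ring double bond C3-C1 drops to a single bond. C6-C8, a single bond in the ketone, rises to a double bond. The product, `[CH:6]1=[C:8](C2CC2)[O:9][C@@H:1]2C[C@@H:3]2[CH2:5]1`, has a new six-membered ring of C8, C6, C5, C3, C1 and O9, an enol ether with the cyclopropyl ring still on C8, fused at C3-C1 to the three-membered ring of the former cyclopropene. Electronic energies in the gas phase, barriers from the separated molecules; both levels on geometries from B3LYP-D3(BJ)/def2-SVP. 13.1 kcal/mol at B3LYP/def2-SVP, 5.6 kcal/mol at B3LYP-D3(BJ)/def2-SVP: this step's barrier moves by -7.5 kcal/mol between the two. Eight of ten of the 153 steps of its class computed alike show a move between -8.5 kcal/mol and -6.5 kcal/mol, with a median of -7.4 kcal/mol: this step lies inside that span. Add the class's median to a barrier at B3LYP/def2-SVP: in eight of ten or more of these steps the sum lay within 1.1 kcal/mol of the barrier at B3LYP-D3(BJ)/def2-SVP; on a next step of the class allow for as much. For this step the sum is 5.7 kcal/mol and the barrier at B3LYP-D3(BJ)/def2-SVP 5.6 kcal/mol: 0.1 kcal/mol apart, within the allowance; without the median added the miss is 7.5 kcal/mol; this step is itself among the 153 steps counted.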